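Which bonds have to be made and which have to be broken can be read by atom label from the reaction as drawn: `C[S@@:2](=[O:3])[S:6][CH:1](c1cccnc1)c1cccnc1>>C[S:2][OH:3].c1cncc([C:1](c2cccnc2)=[S:6])c1`. As drawn, from left to right, this step is a syn elimination of a thiosulfinate over five centres, giving a thiocarbonyl compound and a sulfenic acid. The reactant `C[S@@:2](=[O:3])[S:6][CH:1](c1cccnc1)c1cccnc1` is the thiosulfinate, a single molecule in which two sulfur atoms, S2 and S6, are directly bonded. S2 bears a methyl group and the oxygen O3, and it is a stereocentre as drawn. S6 is bonded to C1, a carbon that bears H1, its only hydrogen, and two pyridine rings; each ring is attached through a carbon with one further carbon between it and the ring nitrogen. O3 and H1 are the two ends of a chain through S2, S6 and C1, and at the transition state these five reacting atoms form a ring. The product side holds two molecules, the sulfenic acid `C[S:2][OH:3]` and the thiocarbonyl compound `[S:6]=[C:1](c1cccnc1)c1cccnc1`. All three species are neutral as drawn. One bond is new on the product side: H1-O3. Two bonds are gone: H1-C1 and S6-S2. C1-S6 rises to a double bond, and S2-O3 drops to a single bond. The loss of S6-S2 divides the reactant in two: S2, O3 and the methyl group belong to the sulfenic acid, while C1, S6 and both pyridine rings belong to the thiocarbonyl compound. S2 is a stereocentre on the reactant side alone. The two reaction energies told here are taken between the separate, relaxed molecules of the two sides, as the product side's energy less the reactant side's; the level is B3LYP-D3(BJ)/def2-SVP in the gas phase, for geometries and harmonic frequencies too; throughout this class one molecule becomes two. A correction of -1.8 kcal/mol leads from this step's reaction energy of 8.6 kcal/mol in electronic energy to 6.8 kcal/mol with zero-point energy. The correction is a change in zero-point energy, the energy that every vibration keeps even at absolute zero: two molecules made from one have fewer vibrations together than the one had. Taking every class together, over 8,900 computed steps in which one molecule becomes two, none larger than 27 non-hydrogen atoms, the corrections have their median at -3.7 kcal/mol; -5.0 kcal/mol to -2.4 kcal/mol holds four in five; for any such step of a class not counted here the rule by the count of molecules says: take 3.7 kcal/mol off its electronic reaction energy; margin 1.3 kcal/mol. Among 96 counted steps of this class the median correction is -2.4 kcal/mol; -2.8 kcal/mol to -1.8 kcal/mol holds four in five; this step lies at the upper end of that range. To estimate the reaction energy with zero-point energy of a further step of this class, take 2.4 kcal/mol off its electronic reaction energy and allow a margin of 0.6 kcal/mol, and at least four in five of the counted corrections lie that near the median; such a margin covers the correction alone and says nothing of how accurate either reaction energy is. For this step the count of molecules alone leads to 4.9 kcal/mol, the calculation to 6.8 kcal/mol: a gap of 1.9 kcal/mol, outside the count's margin of 1.3 kcal/mol. With the class known, 8.6 kcal/mol less 2.4 kcal/mol comes to 6.2 kcal/mol, which leaves 0.6 kcal/mol to the computed 6.8 kcal/mol, inside the class's margin of 0.6 kcal/mol; of the two the class's rule lands nearer.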